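At the reactant end of the path two separate molecules stand with no bond between them: the azide `Clc1ccccc1[N:6]=[N+:9]=[N-:8]` and the alkyne `C1CC1[C:3]#[CH:7]`. As drawn, the whole step is `Clc1ccccc1[N:6]=[N+:9]=[N-:8].C1CC1[C:3]#[CH:7]>>Clc1ccccc1-[n:6]1[n:9][n:8][cH:7][c:3]1C1CC1`. As drawn, from left to right, this step is a 1,3-dipolar cycloaddition of an azide to an alkyne.

The azide is a chain of three nitrogens. N6 is bonded to the benzene ring, whose neighbouring ring carbon bears the chlorine; N9 in the middle carries the formal positive charge and N8 at the free end the formal negative charge. The alkyne has a triple bond between C3 and C7: C3 bears the three-membered carbon ring and C7 bears the hydrogen.

The drawn product is a five-membered ring of N6, N9, N8, C7 and C3. Two bonds form, N6-C3 and N8-C7, and they close that ring. Each alkyne carbon takes one new bond to an end nitrogen of the azide. The chlorinated benzene ring stays on N6 and the three-membered ring stays on C3, so these two groups end up on neighbouring ring atoms.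

Unless something else is named, an energy here is an electronic energy at B3LYP-D3(BJ)/def2-SVP in the gas phase and a barrier is counted from the complex of the two partners. Bond orders are Wiberg bond orders in the IAO basis. How far apart are N6 and C3, and N8 and C7, near the start of the stretch in which the bonds change, and how high is the energy there? In the calculation, at 2% of the stretch of the path in which the bonds change, the electronic energy at B3LYP-D3(BJ)/def2-SVP in the gas phase is 13.2 kcal/mol above the complex of the two partners, with N6-C3 at 2.51 Å (bond order 0.06), N8-C7 at 2.46 Å (0.08).

The path has a single stage. Where along it does the transition state lie? On the computed path, the transition state lies at 29% of the stretch of the path in which the bonds change.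

How far have the bond changes come at that point? Judged by how far the bond changes have come at the transition state, 22% on average (under 40% early, over 60% late), the transition state is early; the per cent of the stretch says where it lies on the way, which is another measure.

How high does the transition state stand above the complex of the two partners? The calculation gives a 19.5 kcal/mol barrier in electronic energy above the complex of the two partners at B3LYP-D3(BJ)/def2-SVP in the gas phase. Beside that barrier stands a 23.4 kcal/mol barrier in electronic energy above the complex of the two partners at ωB97M-V/def2-TZVP//B3LYP-D3(BJ)/def2-SVP in the gas phase.

Where do N6-C3 and N8-C7 stand on the other side of the transition state? Along the computed path, at 75% of the stretch of the path in which the bonds change, the electronic energy at B3LYP-D3(BJ)/def2-SVP in the gas phase is 18.7 kcal/mol below the complex of the two partners, with N6-C3 at 1.80 Å (bond order 0.83), N8-C7 at 1.48 Å (1.11). The point at 75% of that stretch is not the path's end: its energy stands 45.4 kcal/mol above the minimum at the product end of the path. The step has a -64.1 kcal/mol reaction energy in electronic energy between the minima at the two ends of the path at B3LYP-D3(BJ)/def2-SVP in the gas phase.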